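As you read this step, look at the groups on the reacting atoms: `C[c:6]1[n:3][n:2](-c2cccc(-c3ncco3)c2)[c:9](=O)[o:5]1>>C[C:6]#[N+:3][N-:2]c1cccc(-c2ncco2)c1.O=[C:9]=[O:5]`. As drawn, from left to right, this step is a loss of carbon dioxide from a 1,3,4-oxadiazol-2(3H)-one to a nitrile imine.

What sits on those atoms in `C[c:6]1[n:3][n:2](-c2cccc(-c3ncco3)c2)[c:9](=O)[o:5]1`? C6 carries a methyl group. N2 carries an aryl group: a benzene ring with an oxazole ring at the meta position, joined through the oxazole carbon that is bonded to both its nitrogen and its oxygen. C9 carries a carbonyl oxygen outside the ring and is bonded to both N2 and O5. N3 has no substituent and links C6 to N2. The ring of the reactant has five members, three of them heteroatoms.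

Which bonds are gone on the product side? Two: C6-O5 breaks and N2-C9 breaks. The ring is cut in two places, and two molecules stand on the right. Which bonds are new? No pair of atoms is newly joined; every bond on the product side links atoms that were neighbours in the ring or in its carbonyl group. O5 leaves C6 and stays on C9, and C9-O5 rises to a double bond. With its two oxygens, C9 is now the carbon of carbon dioxide, `O=C=O`. The other product is the nitrile imine `C[C:6]#[N+:3][N-:2]c1cccc(-c2ncco2)c1`, a chain of C6, N3 and N2, with the methyl group on C6 and the aryl group on N2. C6-N3 is drawn there as a triple bond. What charges do you read on the nitrogens? N3 bears a formal positive charge and N2 a formal negative charge.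

Electronic energies in the gas phase are used throughout; by reaction energy is meant the difference between the separate, relaxed molecules of the two sides; both levels are run on one set of geometries, from B3LYP-D3(BJ)/def2-SVP. From M06-2X/def2-TZVP to ωB97M-V/def2-TZVP this step's reaction energy goes from 45.2 kcal/mol to 48.1 kcal/mol: the reaction energy shifts by +2.9 kcal/mol. In this class, with 111 steps counted, the same change of level shifts the reaction energy by +2.5 kcal/mol in the median, by +1.6 kcal/mol to +3.8 kcal/mol in eight of ten; among those counted, this step lies inside that span. For a further step of this class, the class's rule gives its reaction energy at ωB97M-V/def2-TZVP as the one at M06-2X/def2-TZVP plus 2.5 kcal/mol, allowing 1.3 kcal/mol, that span's farthest reach from its median; such a margin covers the move from one level to the other and says nothing of the error left at the second. Applied to this step, the rule turns 45.2 kcal/mol into 47.7 kcal/mol (plus 2.5 kcal/mol); at ωB97M-V/def2-TZVP the calculation gives 48.1 kcal/mol; 0.4 kcal/mol apart, inside the margin.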